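The starting material `N[c:1]1[cH:4][c:7]([CH3:6])[cH:2][nH:3]1` is a five-membered ring that holds one ring nitrogen, N3, with its own hydrogen. C1, next to N3, bears an amino group. C4 sits between C1 and C7 and bears only a hydrogen. C7 bears the methyl group, whose carbon is C6, and C2 links C7 back to N3. In the product `N[C+:1]1[C@H:4]([CH3:6])[C-:7]=[CH:2][NH:3]1` the methyl group stands on the neighbouring ring carbon. C6-C7 breaks and C6-C4 forms, so the step is a shift of a methyl group from one ring carbon to the one beside it. As drawn, C4 now holds four single bonds, C7 is left with a formal negative charge and C1 with a formal positive charge, flanked by N3 and the amino group.

At the saddle point the methyl carbon is passing between its old and new partner, and the reacting atoms C6, C7 and C4 form a ring of three atoms. The saddle point and the minima on both sides of it were optimised at B3LYP-D3(BJ)/def2-SVP in the gas phase; the other two levels are single points on those structures.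

How high is the climb for a methyl group that moves across a ring bond like this? And how much does the answer move when the level is changed? For what comes next, energies are given in electronic energy at B3LYP-D3(BJ)/def2-SVP in the gas phase, unless something else is named, and a barrier is counted from the minimum at the reactant end of the path.

The shifts come before the heights. For one of the two single-point levels, set against B3LYP-D3(BJ)/def2-SVP, M06-2X/def2-TZVP//B3LYP-D3(BJ)/def2-SVP lowers the barrier, counted from the minimum at the reactant end of the path, by 1.1 kcal/mol, both in electronic energy in the gas phase. For the other, set against B3LYP-D3(BJ)/def2-SVP, ωB97M-V/def2-TZVP//B3LYP-D3(BJ)/def2-SVP lowers the barrier, counted from the minimum at the reactant end of the path, by 1.4 kcal/mol, both in electronic energy in the gas phase.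

Now the heights themselves, in the same order of levels. At the geometry's own level the calculation gives a 106.7 kcal/mol barrier in electronic energy above the minimum at the reactant end of the path at B3LYP-D3(BJ)/def2-SVP in the gas phase. Next the calculation gives a 105.6 kcal/mol barrier in electronic energy above the minimum at the reactant end of the path at M06-2X/def2-TZVP//B3LYP-D3(BJ)/def2-SVP in the gas phase. The third calculation gives a 105.3 kcal/mol barrier in electronic energy above the minimum at the reactant end of the path at ωB97M-V/def2-TZVP//B3LYP-D3(BJ)/def2-SVP in the gas phase.

What about the energy of the charge-separated product against the starting ring? At the geometry's own level the calculation gives a reaction energy in electronic energy between the minima at the two ends of the path at B3LYP-D3(BJ)/def2-SVP in the gas phase that comes to 69.0 kcal/mol. The next level gives a reaction energy in electronic energy between the minima at the two ends of the path at M06-2X/def2-TZVP//B3LYP-D3(BJ)/def2-SVP in the gas phase that comes to 68.5 kcal/mol. The third gives a reaction energy in electronic energy between the minima at the two ends of the path at ωB97M-V/def2-TZVP//B3LYP-D3(BJ)/def2-SVP in the gas phase that comes to 66.5 kcal/mol.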